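In the reaction `[N-:6]=[N+:2]=[O:5].C[C:9](CO)=[CH2:3]>>C[C@@:9]1(CO)[O:5][N:2]=[N:6][CH2:3]1`, C9 of the alkene carries a methyl group and a hydroxymethyl group, whereas C3 is a methylene end with neither. The other partner is a chain of three atoms, with N2 in the centre, O5 at one end and N6 at the other; as drawn, N2 bears a formal positive charge and N6 a formal negative charge. Two bonds form: O5-C9 and N6-C3. C9-C3 drops to a single bond, and O5-N2 drops to a single bond. The product ring as drawn holds five atoms, namely O5, N2, N6, C3 and C9, and it carries no formal charges. C9 then bears four different neighbours: the methyl group, the hydroxymethyl group, O5 and C3.

The step drawn here, read from left to right, is a 1,3-dipolar cycloaddition of nitrous oxide to an alkene.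

From these structures one would expect nitrous oxide to be a sluggish dipole. The forecaster reasoned that its frontier orbitals lie far from those of a simple alkene. The bent transition structure was expected to cost distortion energy as well. The two groups on C9 should donate weakly into the double bond and should help slightly as O5 approaches. The forecaster judged that they would also hinder the forming carbon-oxygen bond, and that the net effect on the barrier would be small. For the whole step, the forecaster reasoned that two strong sigma bonds would be a gain. The forecaster argued that the weak nitrogen-oxygen bond of the ring would take back part of that gain. The stabilization given up by the dipole should cost energy too. The step should still run downhill on balance.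

The numbers need a convention. The setting, unless another is named: electronic energy, ωB97M-V/def2-TZVP//B3LYP-D3(BJ)/def2-SVP, the gas phase, with a barrier measured from the separated molecules. The climb to the saddle point comes out as a barrier of 28.0 kcal/mol in electronic energy above the separated molecules at ωB97M-V/def2-TZVP//B3LYP-D3(BJ)/def2-SVP in the gas phase. The blind forecast of 27.0 kcal/mol for the barrier in electronic energy above the separated molecules at ωB97M-V/def2-TZVP//B3LYP-D3(BJ)/def2-SVP in the gas phase turned out 1.0 kcal/mol too low, which counts as a hit.

The two molecules can also meet first in a complex, and that minimum is a starting point of its own. Counted from there, the same saddle point stands at a barrier of 30.6 kcal/mol in electronic energy above the complex of the two partners at ωB97M-V/def2-TZVP//B3LYP-D3(BJ)/def2-SVP in the gas phase.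

The geometries can stay fixed while the energy method changes. Across these methods, the barrier in electronic energy above the separated molecules in the gas phase, always with the saddle point and the minima on both sides as optimised at B3LYP-D3(BJ)/def2-SVP, comes to 22.6 kcal/mol at B3LYP-D3(BJ)/def2-SVP, 25.7 kcal/mol at B3LYP-D3(BJ)/def2-TZVP, 25.3 kcal/mol at M06-2X/6-31G(d), 27.2 kcal/mol at ωB97X-D/def2-SVP and 28.0 kcal/mol at ωB97M-V/def2-TZVP. Each shift is read against the level of the geometries. First, from B3LYP-D3(BJ)/def2-SVP to B3LYP-D3(BJ)/def2-TZVP//B3LYP-D3(BJ)/def2-SVP the barrier, counted from the separated molecules, rises by 3.1 kcal/mol; both barriers are in electronic energy in the gas phase. Next, from B3LYP-D3(BJ)/def2-SVP to M06-2X/6-31G(d)//B3LYP-D3(BJ)/def2-SVP the barrier, counted from the separated molecules, rises by 2.7 kcal/mol; both barriers are in electronic energy in the gas phase. Then, from B3LYP-D3(BJ)/def2-SVP to ωB97X-D/def2-SVP//B3LYP-D3(BJ)/def2-SVP the barrier, counted from the separated molecules, rises by 4.6 kcal/mol; both barriers are in electronic energy in the gas phase.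

Continuum solvent models come last. First, at B3LYP-D3(BJ)/def2-SVP, in electronic energy, a conductor-like polarizable continuum model of acetonitrile in place of the gas phase moves the barrier, counted from the separated molecules, by 0.1 kcal/mol: the two values count as about the same. Next, at B3LYP-D3(BJ)/def2-SVP, in electronic energy, the SMD (solvation model based on density) continuum model of acetonitrile in place of the gas phase lowers the barrier, counted from the separated molecules, by 1.2 kcal/mol. Then, at B3LYP-D3(BJ)/def2-SVP, in electronic energy, a conductor-like polarizable continuum model of toluene in place of the gas phase moves the barrier, counted from the separated molecules, by 0.1 kcal/mol: the two values count as about the same. Finally, at B3LYP-D3(BJ)/def2-SVP, in electronic energy, the SMD (solvation model based on density) continuum model of toluene in place of the gas phase moves the barrier, counted from the separated molecules, by 0.6 kcal/mol: the two values count as about the same.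

The step leads to a reaction energy of -15.3 kcal/mol in electronic energy between the separate, relaxed molecules of the two sides at ωB97M-V/def2-TZVP//B3LYP-D3(BJ)/def2-SVP in the gas phase. The blind forecast of -13.0 kcal/mol for the reaction energy in electronic energy between the separate, relaxed molecules of the two sides at ωB97M-V/def2-TZVP//B3LYP-D3(BJ)/def2-SVP in the gas phase turned out 2.3 kcal/mol too high. The path has a reaction energy of -10.4 kcal/mol in electronic energy between the minima at the two ends of the path at ωB97M-V/def2-TZVP//B3LYP-D3(BJ)/def2-SVP in the gas phase. The path also has a reaction energy of -4.8 kcal/mol in electronic energy between the minima at the two ends of the path at B3LYP-D3(BJ)/def2-SVP in the gas phase.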